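`Brc1ccc(/[C:3]([CH3:7])=[CH:9]/[CH:5]=[O:2])cc1`

The bonds to be made and broken are H7-O2 and H7-C7, in the reaction `Brc1ccc(/[C:3]([CH3:7])=[CH:9]/[CH:5]=[O:2])cc1>>Brc1ccc([C:3](=[CH2:7])/[CH:9]=[CH:5]\[OH:2])cc1`. The step drawn here, read from left to right, is a [1,5] sigmatropic shift of hydrogen from a methyl group, cis to the carbonyl group, to the oxygen of an enone or enal, giving a dienol. The reactant is an enal. C7 is the methyl carbon and carries H7 and two further hydrogens. C3 bears that methyl group and a para-bromophenyl ring, and it is double-bonded to C9. C9 carries one hydrogen and is joined by a single bond to C5, the aldehyde carbon, which carries one hydrogen and is double-bonded to O2. H7 is the one atom that changes partner: H7-C7 breaks and H7-O2 forms. In the chain of atoms between C7 and O2, C3-C9 drops to a single bond and C5-O2 drops to a single bond, while C7-C3 rises to a double bond and C9-C5 rises to a double bond. The product is a dienol, new in its methylene end at C7 and in its hydroxyl group at O2, which bears the former H7; C3 and O2 stand cis across C9-C5 as drawn. Both barriers count from the reactant at its lowest located minimum, at B3LYP-D3(BJ)/def2-SVP, with geometries and harmonic frequencies of that level, as an ideal gas at 298.15 K and 1 atm; in this class one molecule passes through the saddle point. A free energy of activation holds more than the electronic barrier: the changes in zero-point energy and thermal enthalpy, and the entropy change times minus the temperature. This step has an electronic barrier of 26.2 kcal/mol; in free energy it stands at 24.6 kcal/mol: a correction of -1.6 kcal/mol. 225 steps counted for the class: a median correction of -1.6 kcal/mol, four in five between -2.0 kcal/mol and -1.2 kcal/mol; this step's correction lies inside that range. Expect a further step's barrier in free energy to be its electronic barrier less 1.6 kcal/mol, with a margin of 0.4 kcal/mol, as in at least four of five counted steps of the class. Here: 24.6 kcal/mol with the median correction, 24.6 kcal/mol by the calculation: 0.0 kcal/mol apart, inside the margin.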